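`CC(=O)[N-:3]/[N+:7](C)=[N:4]/C.C1C[CH:9]=[CH:5]O1`

In the open-chain partner an acetyl group sits on N3, and a methyl group sits on each of N7 and N4. The formal charges as drawn are minus on N3 and plus on N7, the middle atom of the chain, and the double bond joins N7 to N4. The other partner is a five-membered ring with one oxygen atom in it. In that ring C5 carries the oxygen, C9 carries a methylene group, and a double bond joins C5 to C9, with a hydrogen on each. The step as drawn is `CC(=O)[N-:3]/[N+:7](C)=[N:4]/C.C1C[CH:9]=[CH:5]O1>>CC(=O)[N:3]1[N:7](C)[N:4](C)[C@H:5]2OCC[C@@H:9]12`. As drawn, from left to right, this step is a 1,3-dipolar cycloaddition of an azimine to an alkene. Two bonds form, N4-C5 and N3-C9. N4-N7 drops to a single bond, and C5-C9 drops to a single bond. The formal charges on N3 and N7 are gone in the product, `CC(=O)[N:3]1[C@@H:9]2CCO[C@@H:5]2[N:4](C)[N:7]1C`, where the acetyl group stays on N3 and the methyl groups stay on N7 and N4. The product holds two five-membered rings that share one bond. C5 and C9 are the atoms of that shared bond, and each is drawn as a stereocentre.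

What the drawing leaves open is how the path runs between these structures. What follows is electronic energy at B3LYP-D3(BJ)/def2-SVP in the gas phase, with each barrier counted from the complex of the two partners, wherever nothing else is named. The bond orders are of Wiberg's kind, in the IAO basis. Where does the transition state lie? The transition state lies at 51% of the stretch of the path in which the bonds change. The atoms to look at there are N4 and C5, then N3 and C9. At 51% of the stretch of the path in which the bonds change, the electronic energy at B3LYP-D3(BJ)/def2-SVP in the gas phase is 16.4 kcal/mol above the complex of the two partners, with N4-C5 at 2.10 Å (bond order 0.39), N3-C9 at 2.13 Å (0.36). How high is the barrier? The calculation gives a 16.4 kcal/mol barrier in electronic energy above the complex of the two partners at B3LYP-D3(BJ)/def2-SVP in the gas phase. Beside it stands a 23.0 kcal/mol barrier in electronic energy above the complex of the two partners at ωB97M-V/def2-TZVP//B3LYP-D3(BJ)/def2-SVP in the gas phase. The transition state is endo: the rest of the alkene's ring, the ring that holds C5 and C9, points to the side of the dipole's middle atom, N7. How far have the two forming bonds come at this saddle point? Early or late is judged here by the bond orders: on average the two forming bonds have come 37% of their way at the transition state (early under 40%, late over 60%), which makes it early; the place on the way, in per cent of the stretch, is a second measure. Do N4-C5 and N3-C9 change one after the other, or together? Along the path N4-C5 and N3-C9 change together. For N4-C5 and N3-C9 once again, at 99% of the stretch of the path in which the bonds change, the electronic energy at B3LYP-D3(BJ)/def2-SVP in the gas phase is 22.5 kcal/mol below the complex of the two partners, with N4-C5 at 1.50 Å (bond order 0.97), N3-C9 at 1.59 Å (0.91). The point at 99% of that stretch is not the path's end: its energy stands 10.6 kcal/mol above the minimum at the product end of the path. For the step as a whole, the calculation gives a reaction energy that comes to -33.1 kcal/mol in electronic energy between the minima at the two ends of the path at B3LYP-D3(BJ)/def2-SVP in the gas phase.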